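Make and break, by atom label, for `C[C:9](=[CH2:6])[N-:7][N+:4]#[C:5]c1cccc(C#N)c1>>C[C:9]1=[N:7][N:4]=[C:5](c2cccc(C#N)c2)[CH2:6]1`: C5-C6 is the bond to make, and the rest of the work is in the bonds around it. As drawn, from left to right, this step is a 1,5-electrocyclisation of an N-vinyl nitrile imine.

Left side, for my notes: an open chain with no ring at the reacting atoms. C9 carries a methyl group, is doubly bonded to the terminal methylene carbon C6, and is singly bonded to N7. N7 bears the formal minus charge and is singly bonded to N4. N4 bears the formal plus charge and is triply bonded to C5. C5 carries a phenyl ring with a cyano group meta to the point of attachment, and it has no hydrogen.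

Right side: a neutral five-membered ring of three carbons and two adjacent nitrogens, closed by the new C5-C6 bond. No bond is lost outright. C9-C6 drops to a single bond. N7-C9 rises to a double bond. C5-N4 drops from triple to double as drawn. Both formal charges are gone on the product side. C6 ends as the ring methylene between C5 and C9.

The energies are electronic, in the gas phase; by reaction energy is meant the difference between the reactant and the product, each at its lowest located minimum; only the level of the energy changes: the geometries are those of B3LYP-D3(BJ)/def2-SVP. The reaction energy of this step is -39.6 kcal/mol at B3LYP/def2-SVP, -41.6 kcal/mol at B3LYP-D3(BJ)/def2-SVP, a shift of -2.0 kcal/mol. Within the class, over 133 counted steps, shifts run from -2.1 kcal/mol to -0.7 kcal/mol in eight cases of ten, with a median of -1.5 kcal/mol; this step is among those counted and lies inside that span. For a further step of this class, the estimate of the reaction energy at B3LYP-D3(BJ)/def2-SVP is the value at B3LYP/def2-SVP less 1.5 kcal/mol, with a margin of 0.8 kcal/mol, that span's farthest reach from its median; the margin is on the shift between the two levels alone, not on how accurate either level is. Applied to this step, the rule turns -39.6 kcal/mol into -41.1 kcal/mol (less 1.5 kcal/mol), against -41.6 kcal/mol at B3LYP-D3(BJ)/def2-SVP, a gap of 0.5 kcal/mol, inside the margin. B3LYP-D3(BJ)/def2-SVP puts this step's reaction energy too high: on the same geometries ωB97M-V/def2-TZVP gives -53.5 kcal/mol.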